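`FC(F)(F)[C:7]([CH:8]=[CH2:2])=[CH2:4].CN(C)C(=O)[CH:5]=[CH2:3]`

Question: what does the group on C7 do to the barrier and the transition state when `C=CC(=O)N(C)C` adds to a diene carrying either a trifluoromethyl or a methyl group at that atom?

Answer: the diene `FC(F)(F)[C:7]([CH:8]=[CH2:2])=[CH2:4]` bears the trifluoromethyl group on C7, and the diene `C[C:7]([CH:8]=[CH2:2])=[CH2:4]` bears the methyl group on the same atom. Nothing else differs between the two reactions. C7 is bonded to C4 and C8, and C2 and C4 are the two ends of the diene. The alkene `CN(C)C(=O)[CH:5]=[CH2:3]` bears the dimethylamide group on C5, and C3 is its methylene end. C2-C5 and C4-C3 form, so a ring of six atoms closes. C8-C7 rises to a double bond, while C2-C8, C7-C4 and C5-C3 each drop to a single bond. No new bond ends on C7, which stands next to the reacting atom C4.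

The forecaster reasoned that the methyl group should raise the filled frontier orbital of the diene and ease positive character at C4. It reasoned that the trifluoromethyl group should lower that orbital and widen its gap to the empty orbital of the alkene. The trifluoromethyl group would also make positive character at C4 harder to carry. The forecaster expected the methyl member to have the lower barrier, and it expected a definite gap in that direction.

Energies are given in electronic energy at ωB97M-V/def2-TZVP//B3LYP-D3(BJ)/def2-SVP in the gas phase, unless something else is named, and a barrier is counted from the separated molecules. Each member's transition state is the endo one; the exo paths are not compared here. On the direction of the effect, the blind forecast that the methyl member would have the lower barrier does not hold: the barrier in electronic energy above the separated molecules at ωB97M-V/def2-TZVP//B3LYP-D3(BJ)/def2-SVP in the gas phase for the methyl member, 16.4 kcal/mol, is higher than that for the trifluoromethyl member, 14.8 kcal/mol. The size of the gap comes next: the blind forecast of 3.0 kcal/mol for the gap by which the methyl member would lie below the other, both barriers taken in electronic energy above the separated molecules at ωB97M-V/def2-TZVP//B3LYP-D3(BJ)/def2-SVP in the gas phase, came out 4.6 kcal/mol too large. In the calculation, the barrier in electronic energy above the separated molecules at ωB97M-V/def2-TZVP//B3LYP-D3(BJ)/def2-SVP in the gas phase of the trifluoromethyl member lies 1.6 kcal/mol below that of the methyl member.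

Bond orders are Wiberg bond orders in the IAO basis and charges are IAO charges, at B3LYP-D3(BJ)/def2-SVP. The bond to ask about is C4-C3, beside C7, and then C2-C5 at the other end of the diene. In the optimised structures, at the transition state of the trifluoromethyl member, C2-C5 is less advanced than C4-C3, and at the transition state of the methyl member, C2-C5 is less advanced than C4-C3. Across the reacting atoms, the two members are about the same in the share of its change in bond order that C2-C5 has made, the share of its change in bond order that C4-C3 has made, the charge on C2, the charge on C4 and the charge on C3, all at the transition state. The dimethylamide group sits on C5, and the computed structures have C5 with a charge of -0.19 e at the transition state of the trifluoromethyl member beside C5 with a charge of -0.21 e at the transition state of the methyl member. As for the place on the path, the transition state is early in both members. For the end of the step, the reaction energy in electronic energy between the separate, relaxed molecules of the two sides at ωB97M-V/def2-TZVP//B3LYP-D3(BJ)/def2-SVP in the gas phase for the methyl member, -47.7 kcal/mol, is higher than that for the trifluoromethyl member, -51.5 kcal/mol. The barrier in electronic energy above the separated molecules at B3LYP-D3(BJ)/def2-SVP in the gas phase for the methyl member, 9.1 kcal/mol, is higher than that for the trifluoromethyl member, 7.6 kcal/mol.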